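In `C[c:1]1[n:11][n:8][cH:7][n:9][n:2]1.C[Si](C)(C)[C:10]#[CH:6]>>C[Si](C)(C)[C:10]1=[CH:6][C@@H:7]2[N:8]=[N:11][C@@:1]1(C)[N:2]=[N:9]2`, two bonds have to be made, C1-C10 and C7-C6, and none has to be broken. As drawn, from left to right, this step is a Diels-Alder reaction of an azine with an alkyne. What is the azine? It is a six-membered ring of four nitrogen atoms and two carbon atoms, read round as C1, N11, N8, C7, N9, N2, with a methyl group on C1 and a hydrogen on C7. And the alkyne? It is a terminal alkyne: C10 bears a trimethylsilyl group and C6 bears a hydrogen. Which alkyne carbon bonds to which ring carbon? You join C10 to C1 and C6 to C7, and these two ring carbons have two nitrogen atoms between them on either way round the ring. What stands on the product side? You have one bicyclic molecule with C1 and C7 as its bridgeheads, linked by three bridges of two atoms each: C10 and C6, N11 and N8, N2 and N9. The C10-C6 triple bond drops to a double bond. N2-N9 and N11-N8 each rise to a double bond, and C1-N2, C1-N11, N9-C7 and N8-C7 each drop to a single bond. In the product, the trimethylsilyl group on C10 and the methyl group on C1 stand on neighbouring atoms. The two levels differ in how the energy is computed, not in the structures: the geometries are those of B3LYP-D3(BJ)/def2-SVP; electronic energies in the gas phase are used throughout; each reaction energy is taken between the separate, relaxed molecules of the two sides. The reaction energy of this step is -31.3 kcal/mol at M06-2X/def2-TZVP, -33.6 kcal/mol at ωB97M-V/def2-TZVP; the shift is -2.3 kcal/mol. For this class (182 counted steps), shifts run from -4.0 kcal/mol to -2.2 kcal/mol in eight cases of ten, with a median of -3.1 kcal/mol; this step, one of those counted, lies inside that span. For a further step in this class, take 3.1 kcal/mol off its reaction energy at M06-2X/def2-TZVP to estimate the one at ωB97M-V/def2-TZVP, give or take 0.9 kcal/mol, as far as that span reaches from the median; what the margin covers is the shift's spread among the counted steps, not the error of either level. This step by the rule: -31.3 kcal/mol less 3.1 kcal/mol comes to -34.4 kcal/mol; the value computed at ωB97M-V/def2-TZVP is -33.6 kcal/mol; the difference, 0.8 kcal/mol, is inside the margin; without the median shift the two values lie 2.3 kcal/mol apart.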